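I start with what is drawn. The trifluoromethyl member is `FC(F)(F)[C:5]([CH:3]=[CH2:4])=[CH2:6].C/[N:2]=[CH:1]/C1OCCO1>>C[N:2]1[CH2:6][C:5](C(F)(F)F)=[CH:3][CH2:4][C@H:1]1C1OCCO1`. The chloro member is `Cl[C:5]([CH:3]=[CH2:4])=[CH2:6].C/[N:2]=[CH:1]/C1OCCO1>>C[N:2]1[CH2:6][C:5](Cl)=[CH:3][CH2:4][C@H:1]1C1OCCO1`. Both use the same imine, `C/[N:2]=[CH:1]/C1OCCO1`, with a dioxolane ring on C1 and a methyl group on N2. The two members differ in one group, the one on C5. Everything else is shared.

Now the bonds. C4-C1 forms and C6-N2 forms, so two new bonds join the diene to the imine. The product holds a six-membered ring. C1-N2 drops to a single bond. C4-C3 drops to a single bond, and so does C5-C6. C3-C5 rises to a double bond. The varied group ends up on that double bond.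

Where does the group sit? C5 forms no new bond itself. It stands next to C6, which does. C4, the other end of the diene, is two bonds away from C5.

What would the group do from there? From the structures alone one would expect it to act through the electrons of the diene. The forecaster reasoned that the diene would supply electron density and the imine would accept it. The forecaster argued that chlorine would withdraw inductively but also donate through its lone pairs. That should keep the occupied frontier orbital of the diene high and, the forecaster mistakenly thought, build density at C4, though such donation in fact builds it at C6. The forecaster expected the trifluoromethyl group to withdraw with no such return. It thought this would make the diene a poorer nucleophile. The forecaster expected the chloro member to have the lower barrier and guessed a size for the gap.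

Here the level is ωB97M-V/def2-TZVP//B3LYP-D3(BJ)/def2-SVP in the gas phase, energies are told in electronic energy and a barrier is measured from the separated molecules, save where something else is named. As to the order of the two members, the blind forecast that the chloro member would have the lower barrier does not hold: the barrier in electronic energy above the separated molecules at ωB97M-V/def2-TZVP//B3LYP-D3(BJ)/def2-SVP in the gas phase for the trifluoromethyl member, 17.0 kcal/mol, is lower than that for the chloro member, 20.8 kcal/mol. The blind forecast of 2.0 kcal/mol for the gap by which the chloro member would lie below the other, both barriers taken in electronic energy above the separated molecules at ωB97M-V/def2-TZVP//B3LYP-D3(BJ)/def2-SVP in the gas phase, came out 5.8 kcal/mol too large. In the calculation, the barrier in electronic energy above the separated molecules at ωB97M-V/def2-TZVP//B3LYP-D3(BJ)/def2-SVP in the gas phase of the trifluoromethyl member lies 3.8 kcal/mol below that of the chloro member.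

I go through the two transition states one bond at a time. Bond orders are Wiberg bond orders in the IAO basis, at B3LYP-D3(BJ)/def2-SVP. I take C4-C1 now, the new bond at the end of the diene away from the group. For this bond, the share of its change in bond order that C4-C1 has made at the transition state of the trifluoromethyl member, 27%, is smaller than that at the transition state of the chloro member, 33%.

C6 sits beside C5, and C6-N2 is the next bond to ask about. The two members are about the same in the mean share of their change in bond order that the two forming bonds have made and the share of its change in bond order that C6-N2 has made, all at the transition state.

How evenly do the two new bonds change? The synchronicity at the transition state of the trifluoromethyl member, 0.74, is smaller than that at the transition state of the chloro member, 0.86. And where on the path do the saddle points stand? The transition state is early in both members.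

Where does the step end? The reaction energy in electronic energy between the separate, relaxed molecules of the two sides at ωB97M-V/def2-TZVP//B3LYP-D3(BJ)/def2-SVP in the gas phase for the trifluoromethyl member, -39.1 kcal/mol, is lower than that for the chloro member, -36.9 kcal/mol.

One more look at the barriers, with the method that made the geometries. The barrier in electronic energy above the separated molecules at B3LYP-D3(BJ)/def2-SVP in the gas phase for the trifluoromethyl member, 8.5 kcal/mol, is lower than that for the chloro member, 12.5 kcal/mol.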